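`FC(F)(F)[C:1]([CH:6]=[CH2:9])=[CH2:3].C/[N:2]=[CH:8]/c1ccncc1`

The bonds to be made are C9-C8 and C3-N2, in the reaction drawn as `FC(F)(F)[C:1]([CH:6]=[CH2:9])=[CH2:3].C/[N:2]=[CH:8]/c1ccncc1>>C[N:2]1[CH2:3][C:1](C(F)(F)F)=[CH:6][CH2:9][C@@H:8]1c1ccncc1`. No bond breaks outright. C8-N2 drops to a single bond, C1-C3 drops to a single bond, C9-C6 drops to a single bond, and C6-C1 rises to a double bond. C3 and C9 are the two methylene ends of the four-carbon chain. C1 carries the trifluoromethyl group, C8 carries the pyridine ring, and N2 carries a methyl group. The drawn product has a six-membered ring running through N2, C3, C1, C6, C9 and C8, with its carbon-carbon double bond between C1 and C6.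

The step drawn here, read from left to right, is a hetero-Diels-Alder reaction of a diene with a heterodienophile.

The saddle point and the minima on both sides were optimised at B3LYP-D3(BJ)/def2-SVP, and each other level discussed here is a single point on those geometries. At the saddle point, the reacting atoms form a ring of six atoms, and the calculation has this structure as endo.

What does the climb to that saddle point cost, and what energy does the whole step release? How far do these numbers differ from one level to the next? The level is B3LYP-D3(BJ)/def2-SVP in the gas phase, the energies are given in electronic energy and a barrier is counted from the separated molecules, unless something else is named.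

The optimisation level itself yields a barrier of 13.0 kcal/mol at B3LYP-D3(BJ)/def2-SVP in the gas phase, in electronic energy, above the separated molecules. For the whole step, the calculation has a reaction energy of -34.4 kcal/mol at B3LYP-D3(BJ)/def2-SVP in the gas phase, in electronic energy, between the separate, relaxed molecules of the two sides.

The next level to examine differs from the geometry's own level in its basis set. On the same structures, the calculation gives a barrier of 14.2 kcal/mol at B3LYP-D3(BJ)/6-31G(d)//B3LYP-D3(BJ)/def2-SVP in the gas phase, in electronic energy, above the separated molecules. The step itself comes out with a reaction energy of -33.0 kcal/mol at B3LYP-D3(BJ)/6-31G(d)//B3LYP-D3(BJ)/def2-SVP in the gas phase, in electronic energy, between the separate, relaxed molecules of the two sides. In electronic energy in the gas phase, the change from B3LYP-D3(BJ)/def2-SVP to B3LYP-D3(BJ)/6-31G(d)//B3LYP-D3(BJ)/def2-SVP raises the barrier, counted from the separated molecules, by 1.2 kcal/mol.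

The last level in the series differs in both functional and basis set. Its single points yield a barrier of 19.0 kcal/mol at ωB97X-D/6-311+G(d,p)//B3LYP-D3(BJ)/def2-SVP in the gas phase, in electronic energy, above the separated molecules. For the step as a whole, they yield a reaction energy of -37.1 kcal/mol at ωB97X-D/6-311+G(d,p)//B3LYP-D3(BJ)/def2-SVP in the gas phase, in electronic energy, between the separate, relaxed molecules of the two sides. In electronic energy in the gas phase, the change from B3LYP-D3(BJ)/def2-SVP to ωB97X-D/6-311+G(d,p)//B3LYP-D3(BJ)/def2-SVP raises the barrier, counted from the separated molecules, by 6.0 kcal/mol.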